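Look at the drawing before anything else: `[CH2:9]=[N+:4]=[N-:3].C/[CH:8]=[CH:6]\C1CCCC1>>C[C@H:8]1[N:3]=[N:4][CH2:9][C@H:6]1C1CCCC1`. C8 carries a methyl group and one hydrogen, C6 carries a cyclopentyl ring and one hydrogen, and the two groups stand cis across the C6-C8 double bond. On the other partner, C9 is a bare methylene end with two hydrogens, N4 is the middle nitrogen and N3 is the terminal nitrogen. C9-C6 forms and N3-C8 forms in the same step. C9-N4 drops to a single bond, and C6-C8 drops to a single bond. The product is a five-membered ring of three carbons and two nitrogens, with the methyl and cyclopentyl groups on neighbouring ring carbons.

The step drawn here, read from left to right, is a 1,3-dipolar cycloaddition of a diazo compound to an alkene.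

The forecaster reasoned that the alkene carried only two mild alkyl donors and nothing to activate it. It reasoned that the two cis groups would stand in the way at both forming bonds. The barrier should therefore be higher than for a terminal or electron-poor alkene. For the energy of the whole step, the forecaster reasoned that two new sigma bonds would replace a carbon-carbon pi bond and the pi system of the dipole. The step should therefore give off a good deal of energy. It expected the alkyl groups pressing together in the product to temper that release, along with the lost delocalization of the dipole.

Time to put figures on the climb. In what follows, the level is ωB97M-V/def2-TZVP//B3LYP-D3(BJ)/def2-SVP in the gas phase, the energies are given in electronic energy and a barrier is counted from the separated molecules, unless something else is named. The calculation finds a barrier that comes to 18.1 kcal/mol above the separated molecules, in electronic energy at ωB97M-V/def2-TZVP//B3LYP-D3(BJ)/def2-SVP in the gas phase. As for the climb, the blind forecast of 17.0 kcal/mol for the barrier in electronic energy above the separated molecules at ωB97M-V/def2-TZVP//B3LYP-D3(BJ)/def2-SVP in the gas phase proved 1.1 kcal/mol too low, which counts as a hit.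

So much for molecules that start apart. The path itself begins at a complex of the two partners, a minimum of its own. From that minimum, the same saddle point stands at a barrier that comes to 21.3 kcal/mol above the complex of the two partners, in electronic energy at ωB97M-V/def2-TZVP//B3LYP-D3(BJ)/def2-SVP in the gas phase. Counted from the complex of the two partners the barrier in electronic energy at B3LYP-D3(BJ)/def2-SVP in the gas phase is 4.5 kcal/mol higher than counted from the separated molecules. The depth of the complex is no sharp number here: in a double-zeta basis close partners borrow each other's basis functions, and that lowers both the complex and the transition state by a few kcal/mol against the separated molecules.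

Now keep the structures still and swap only the method. With the saddle point and the minima on both sides kept as optimised at B3LYP-D3(BJ)/def2-SVP, the barrier in electronic energy above the separated molecules in the gas phase comes to 14.5 kcal/mol at B3LYP-D3(BJ)/def2-SVP, 20.5 kcal/mol at B3LYP/6-31G(d), 12.8 kcal/mol at B3LYP-D3(BJ)/6-31G(d), 19.3 kcal/mol at M06-2X/def2-TZVP and 18.1 kcal/mol at ωB97M-V/def2-TZVP. Each of the other methods can be set against the one that made the geometries. Going from B3LYP-D3(BJ)/def2-SVP to B3LYP/6-31G(d)//B3LYP-D3(BJ)/def2-SVP, in electronic energy in the gas phase, raises the barrier, counted from the separated molecules, by 6.0 kcal/mol. Next, going from B3LYP-D3(BJ)/def2-SVP to B3LYP-D3(BJ)/6-31G(d)//B3LYP-D3(BJ)/def2-SVP, in electronic energy in the gas phase, lowers the barrier, counted from the separated molecules, by 1.7 kcal/mol. Then, going from B3LYP-D3(BJ)/def2-SVP to M06-2X/def2-TZVP//B3LYP-D3(BJ)/def2-SVP, in electronic energy in the gas phase, raises the barrier, counted from the separated molecules, by 4.8 kcal/mol.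

Where does the step lead? It ends in the ring drawn above. The path shows a -36.1 kcal/mol reaction energy between the minima at the two ends of the path, in electronic energy at ωB97M-V/def2-TZVP//B3LYP-D3(BJ)/def2-SVP in the gas phase. It also shows a -28.9 kcal/mol reaction energy between the minima at the two ends of the path, in electronic energy at B3LYP-D3(BJ)/def2-SVP in the gas phase. The two sides show a -39.2 kcal/mol reaction energy between the separate, relaxed molecules of the two sides, in electronic energy at ωB97M-V/def2-TZVP//B3LYP-D3(BJ)/def2-SVP in the gas phase. On the reaction energy: the blind forecast of -34.0 kcal/mol for the reaction energy in electronic energy between the separate, relaxed molecules of the two sides at ωB97M-V/def2-TZVP//B3LYP-D3(BJ)/def2-SVP in the gas phase proved 5.2 kcal/mol too high.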